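`Fc1cc(F)cc([CH2:6][OH:1])c1.C[C:3](C(F)(F)F)=[O:8]`

H6-C3 and H1-O8 have to be made, and H6-C6 and O1-H1 have to be broken, in `Fc1cc(F)cc([CH2:6][OH:1])c1.C[C:3](C(F)(F)F)=[O:8]>>Fc1cc(F)cc([CH:6]=[O:1])c1.C[C@@H:3](C(F)(F)F)[OH:8]`. The step drawn here, read from left to right, is an uncatalysed transfer of two hydrogens from an alcohol to a carbonyl group. The alcohol is a benzyl alcohol: C6 is joined to a benzene ring, to the hydroxyl oxygen O1, to H6 and to a second hydrogen that carries no label. H1 is the hydrogen on O1. On the six-membered ring, C6 and two fluorine atoms stand on alternating ring carbons, and the three ring carbons between them each carry a hydrogen. The carbonyl partner is a ketone: C3 is joined to a methyl group, to a trifluoromethyl group and, by a double bond, to O8, and it bears no hydrogen. H6 passes from carbon to carbon, from C6 to C3. H1 passes from oxygen to oxygen, from O1 to O8. C6-O1 rises to a double bond. The benzyl alcohol becomes an aldehyde, and the unnamed hydrogen is the aldehyde hydrogen of that product. C3-O8 drops to a single bond. The ketone becomes an alcohol, in which C3 holds four different groups: the methyl group, the trifluoromethyl group, the former H6 and the hydroxyl oxygen O8. This product is drawn with one fixed configuration at C3. The level is B3LYP-D3(BJ)/def2-SVP throughout, and the kind of energy is electronic; no structure was relaxed in a solvent model: each such model acts on the gas-phase geometries as they are; a barrier is counted from the separated molecules. The barrier of this step is 17.7 kcal/mol in a conductor-like polarizable continuum model of acetonitrile, 17.0 kcal/mol in the SMD (solvation model based on density) continuum model of acetonitrile: a change of -0.7 kcal/mol. Looking at all 249 counted steps of this class, the shifts centre on a median of -0.8 kcal/mol, with eight of ten inside -1.0 kcal/mol to -0.5 kcal/mol; this step belongs to those counted and lies within that span. Turning to a further step of this class, the barrier in the SMD model of acetonitrile is estimated as the one in the conductor-like model of acetonitrile less 0.8 kcal/mol; the margin on that is 0.3 kcal/mol (so far does the span reach from its median); the margin speaks of the shift alone and leaves open whether either model is right. Carried out on this step, the rule gives 17.7 kcal/mol less 0.8 kcal/mol, that is 16.9 kcal/mol; the calculation in the SMD model of acetonitrile gives 17.0 kcal/mol; the gap, 0.1 kcal/mol, lies inside the margin; with nothing taken off the gap would be 0.7 kcal/mol. On the same geometries the more reliable ωB97M-V/def2-TZVP puts this step's gas-phase barrier 10.3 kcal/mol higher than B3LYP-D3(BJ)/def2-SVP does.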